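`C/[CH:9]=[CH:5]/[CH2:3][CH2:7]/[CH:6]=[CH:2]/C(N)=O>>C[C@@H:9]([CH:5]=[CH2:3])[C@@H:2](C(N)=O)[CH:6]=[CH2:7]`

`COC/[CH:2]=[CH:6]/[CH2:7][CH2:3]/[CH:5]=[CH:9]/C>>COC[C@H:2]([C@@H:9](C)[CH:5]=[CH2:3])[CH:6]=[CH2:7]`

Taken from left to right as drawn, the one reaction is a Cope rearrangement and so is the other.

The single change between the two structures is the group on C2: the carbamoyl member carries a carbamoyl group there, attached through its carbonyl carbon, and the methoxymethyl member carries a methoxymethyl group, attached through its methylene carbon. On the left-hand side of each reaction stands an open chain with two carbon-carbon double bonds, C9-C5 and C6-C2; C5 is attached to C3, C6 is attached to C7, and the C3-C7 single bond links the two halves. On the right-hand side stands one open-chain molecule in which C9 and C2 are bonded to each other and are drawn as stereocentres, with C3 and C7 as methylene ends. In both members, the bond C9-C2 forms and the bond C3-C7 breaks. C5-C3 rises to a double bond, and C7-C6 rises to a double bond. C9-C5 drops to a single bond, and C6-C2 drops to a single bond. On the left-hand side, the changed group stands on C2, an end of the C6-C2 double bond. On the right-hand side, it stands on the same atom, now an end of the new C9-C2 bond and singly bonded to C6.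

One definition serves both members: right-hand side less left-hand side, taken between the reactant and the product, each at its lowest located minimum; what is compared throughout is the reaction energy at B3LYP-D3(BJ)/def2-SVP in the gas phase; a difference of 1.0 kcal/mol or less is too close to call; above that, the lower reaction energy is the more negative or less positive one; neither kind of energy has structures of its own: structures and harmonic frequencies are those of B3LYP-D3(BJ)/def2-SVP; in the zero-point-corrected energy each molecule's electronic energy is raised by the zero-point energy of its harmonic vibrations.

For the reaction energy in electronic energy the calculation returns 4.8 kcal/mol for the carbamoyl member and 2.2 kcal/mol for the methoxymethyl member; the two differ by 2.6 kcal/mol, with the methoxymethyl member the lower.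

In the zero-point-corrected energy the reaction energy of the carbamoyl member is 4.9 kcal/mol and that of the methoxymethyl member 2.2 kcal/mol: the methoxymethyl member is lower in reaction energy by 2.7 kcal/mol.

Subtracting the carbamoyl member's reaction energy from the methoxymethyl member's gives the energy of a formal exchange: the methoxymethyl member's reaction forwards, the carbamoyl member's backwards.

The step from electronic energy to the zero-point-corrected energy changes the reaction energy of the carbamoyl member by +0.1 kcal/mol and that of the methoxymethyl member by 0.0 kcal/mol; with its sign, the difference is -2.6 kcal/mol before and -2.7 kcal/mol after the change, 0.1 kcal/mol apart.

The count for this class covers 218 pairs built from 172 reactions: by size, reaction energies shift by 0.4 kcal/mol in the median and differences change by 0.2 kcal/mol; eight in ten differences change by no more than 0.4 kcal/mol; a lower member can be named in electronic energy in 157 pairs: in the zero-point-corrected energy the same member is lower in 149, the other in none, and the call is too close in 8; this pair is part of that count.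

In the case of one more pair from this class, take the difference in the zero-point-corrected energy to be its value in electronic energy: within 0.4 kcal/mol of that value eight times out of ten; of the 157 ranked pairs the ranking survives in 149; one reaction energy alone shifts by 0.4 kcal/mol in the median, at least double the 0.2 kcal/mol of a difference; agreement between the two settings is counted; the accuracy of the harmonic treatment is a separate matter.

Carried over unchanged, this pair's difference would be off by 0.1 kcal/mol, within the 0.4 kcal/mol allowed; in electronic energy as in the zero-point-corrected energy, the lower reaction energy belongs to the methoxymethyl member.

How often such an estimate holds was counted on some computed cases of the class; for further cases it may hold less often.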